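What sits on the reacting atoms of `CC(=O)[N-:9]/[N+:3](C)=[N:2]/C.Br[C:7]#[CH:8]>>CC(=O)[N:9]1[N:3](C)[N:2](C)[CH:8]=[C:7]1Br`? On the left, N9 carries an acetyl group and a formal negative charge, N3 carries a methyl group and a formal positive charge, and N2 carries a methyl group and is drawn double to N3. In the alkyne, C7 carries the bromine, C8 carries a hydrogen, and a triple bond joins the two carbons. N2-C8 forms, N9-C7 forms, and N2-N3 drops to a single bond. The product is a ring of five atoms with three nitrogens in a row and one carbon-carbon double bond. As drawn, from left to right, this step is a 1,3-dipolar cycloaddition of an azimine to an alkyne.

What would the barrier be, judged from these structures alone? The forecaster reasoned that the acetyl group on N9 would draw the negative charge into its carbonyl and make that end less eager to bond. It expected the two methyl groups to offset this slightly. The forecaster judged that an alkyne would distort less than an alkene but that its pi bonds would be less reactive. A barrier in the middle of the range for dipole additions was therefore expected. For the overall energy, the forecaster reasoned that two new bonds would be paid for with one alkyne pi bond and the nitrogen-nitrogen pi bond of the dipole. It expected the weak nitrogen-nitrogen single bonds of the product and the lost delocalization into the acetyl group to cost energy. Relief of the dipole's charge separation should still make the step clearly exothermic.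

Before any barrier can be quoted, two things have to be known: the kind of energy and the zero of the count. Energies are given in electronic energy at ωB97M-V/def2-TZVP//B3LYP-D3(BJ)/def2-SVP in the gas phase, unless something else is named, and a barrier is counted from the separated molecules. The bare electronic energy brings a 12.2 kcal/mol barrier in electronic energy above the separated molecules at ωB97M-V/def2-TZVP//B3LYP-D3(BJ)/def2-SVP in the gas phase. The blind forecast of 15.0 kcal/mol for the barrier in electronic energy above the separated molecules at ωB97M-V/def2-TZVP//B3LYP-D3(BJ)/def2-SVP in the gas phase came out 2.8 kcal/mol too high.

Is that the number to trust? The next kind of energy brings a 13.2 kcal/mol barrier in electronic energy with zero-point energy above the separated molecules at ωB97M-V/def2-TZVP//B3LYP-D3(BJ)/def2-SVP in the gas phase. Enthalpy then brings a 12.5 kcal/mol barrier in enthalpy above the separated molecules at ωB97M-V/def2-TZVP//B3LYP-D3(BJ)/def2-SVP in the gas phase. The free energy of activation is the difference in Gibbs free energy between the transition state and the reactants at a given temperature and standard state. The calculation places it at a 25.1 kcal/mol barrier in free energy (harmonic, 1 atm) above the separated molecules at ωB97M-V/def2-TZVP//B3LYP-D3(BJ)/def2-SVP in the gas phase. With the low modes handled after Grimme, the figure is a 25.1 kcal/mol barrier in free energy (low modes after Grimme, 1 atm) above the separated molecules at ωB97M-V/def2-TZVP//B3LYP-D3(BJ)/def2-SVP in the gas phase. And the standard state? The calculation has a 23.2 kcal/mol barrier in free energy (low modes after Grimme, 1 M) above the separated molecules at ωB97M-V/def2-TZVP//B3LYP-D3(BJ)/def2-SVP in the gas phase.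

From where should the count begin? The two partners also form a complex, and from it the count gives a 19.8 kcal/mol barrier in electronic energy above the complex of the two partners at ωB97M-V/def2-TZVP//B3LYP-D3(BJ)/def2-SVP in the gas phase. The same complex, taken as the zero for free energy, gives a 21.5 kcal/mol barrier in free energy (low modes after Grimme, 1 M) above the complex of the two partners at ωB97M-V/def2-TZVP//B3LYP-D3(BJ)/def2-SVP in the gas phase.

Where does the step lead? The step shows a reaction energy of -66.1 kcal/mol in electronic energy between the separate, relaxed molecules of the two sides at ωB97M-V/def2-TZVP//B3LYP-D3(BJ)/def2-SVP in the gas phase. The blind forecast of -35.0 kcal/mol for the reaction energy in electronic energy between the separate, relaxed molecules of the two sides at ωB97M-V/def2-TZVP//B3LYP-D3(BJ)/def2-SVP in the gas phase came out 31.1 kcal/mol too high. The path shows a reaction energy of -55.7 kcal/mol in electronic energy between the minima at the two ends of the path at ωB97M-V/def2-TZVP//B3LYP-D3(BJ)/def2-SVP in the gas phase. It also shows a reaction energy of -54.4 kcal/mol in electronic energy between the minima at the two ends of the path at B3LYP-D3(BJ)/def2-SVP in the gas phase.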